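Bonds to make and break, read straight off `C[c:11]1[n:8][n:3][cH:9][n:10][n:4]1.Cl[C:7]#[CH:1]>>C[C@:11]12[N:8]=[N:3][C@H:9]([N:10]=[N:4]1)[CH:1]=[C:7]2Cl`, are where these notes start. The step drawn here, read from left to right, is a Diels-Alder reaction of an azine with an alkyne. Two bonds form, C11-C7 and C9-C1, each joining a ring carbon of the azine to an alkyne carbon. On the left stand two molecules. `C[c:11]1[n:8][n:3][cH:9][n:10][n:4]1` is a six-membered ring of four nitrogens and two carbons, with the nitrogens in two adjacent pairs, N8 next to N3 and N4 next to N10, and with C11 and C9 opposite each other. `[CH:1]#[C:7]Cl` is a two-carbon alkyne, C7 and C1 joined by a triple bond. On the right stands one molecule, `C[C@:11]12[N:4]=[N:10][C@H:9]([CH:1]=[C:7]1Cl)[N:3]=[N:8]2`, a bicycle with C11 and C9 as bridgeheads and three bridges of two atoms each. No bond comes apart outright. C7-C1 goes from triple to double. C11-N8, C11-N4, N3-C9 and N10-C9 each drop to a single bond, while N8-N3 and N4-N10 each rise to a double bond. At the reacting atoms, C11 carries the methyl group and C9 a hydrogen, C7 carries the chlorine and C1 a hydrogen. As drawn, the chlorine-bearing C7 bonds to the methyl-bearing C11, and the hydrogen-bearing C1 bonds to the hydrogen-bearing C9.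
Both reaction energies are taken between the separate, relaxed molecules of the two sides, the reactant side's energy being taken off the product side's; everything here is at B3LYP-D3(BJ)/def2-SVP in the gas phase, the geometries and harmonic frequencies too; the class is one in which two molecules become one. The electronic reaction energy of this step, -45.6 kcal/mol, becomes -42.3 kcal/mol with zero-point energy: the correction amounts to +3.3 kcal/mol. The correction is a change in zero-point energy, the energy that every vibration keeps even at absolute zero: one molecule made from two has more vibrations than the two had together. Whatever the class, over 30,156 computed steps in which two molecules become one, the largest with 28 non-hydrogen atoms, the median correction is +4.5 kcal/mol, four in five from +3.4 kcal/mol to +5.6 kcal/mol; for a step whose class is not counted, that gives the rule by the count of molecules: electronic reaction energy plus 4.5 kcal/mol, margin 1.1 kcal/mol. That count is mostly of cycloadditions, though, and a whole class of any kind can lie outside its margin. +3.5 kcal/mol is the median correction of 182 counted steps of this one class; four in five of them lie from +3.0 kcal/mol to +3.9 kcal/mol; the step told here stands inside that range. To estimate the reaction energy with zero-point energy of a further step of this class, add 3.5 kcal/mol to its electronic reaction energy and allow a margin of 0.5 kcal/mol, that range's farthest reach from its median, which covers at least four in five of the counted steps; both margins are on the correction between the two kinds of energy, neither on the level's own error. For this step the count of molecules alone leads to -41.1 kcal/mol, the calculation to -42.3 kcal/mol: a gap of 1.2 kcal/mol, outside the count's margin of 1.1 kcal/mol. The class's rule, worked likewise: -45.6 kcal/mol plus 3.5 kcal/mol gives -42.1 kcal/mol, and that lies 0.2 kcal/mol from the computed -42.3 kcal/mol, inside the class's margin of 0.5 kcal/mol; of the two the class's rule lands nearer.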